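In acetamide, `C[C:1](=O)[NH2:9]`, the carbonyl carbon C1 carries a methyl group, a doubly bonded oxygen and the amino nitrogen N9. In isocyanic acid, `N=[C:4]=[O:7]`, the central carbon C4 stands between an imine-type nitrogen that bears one hydrogen and the terminal oxygen O7, each drawn with a double bond to C4. The product, `[H]/N=[C:4](\[O:7][C:1](C)=O)[NH2:9]`, keeps the acetyl group and the amino group intact but separates them: N9 now sits on C4, and O7 links C4 to C1.

Reading the two sides against each other gives the bookkeeping. C4-N9 forms and C1-O7 forms, while C1-N9 breaks, and C4-O7 drops to a single bond. In effect the carbon-oxygen unit of the isocyanic acid is inserted into the amide linkage. The atoms C1, N9, C4 and O7 are the only ones involved, and at the saddle point they form a ring of four atoms.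

How high does such a four-membered saddle point lie above the two separated molecules? And how does the answer depend on the level at which it is evaluated? For what follows, energies are given in electronic energy at B3LYP-D3(BJ)/def2-SVP in the gas phase, unless something else is named, and a barrier is counted from the separated molecules. The saddle point and the minima on both sides were optimised at that level, and every other value is a single-point evaluation on those structures.

For the geometry's own level the calculation gives a 34.5 kcal/mol barrier in electronic energy above the separated molecules at B3LYP-D3(BJ)/def2-SVP in the gas phase. The same functional taken bare yields a 38.7 kcal/mol barrier in electronic energy above the separated molecules at B3LYP/def2-SVP//B3LYP-D3(BJ)/def2-SVP in the gas phase. As for the correction itself, at B3LYP-D3(BJ)/def2-SVP, in electronic energy, the D3(BJ) dispersion term lowers the barrier, counted from the separated molecules, by 4.2 kcal/mol.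

Two further functionals, both with the triple-zeta basis set, complete the survey. The calculation gives a 37.8 kcal/mol barrier in electronic energy above the separated molecules at M06-2X/def2-TZVP//B3LYP-D3(BJ)/def2-SVP in the gas phase. Against the reference value, going from B3LYP-D3(BJ)/def2-SVP to M06-2X/def2-TZVP//B3LYP-D3(BJ)/def2-SVP, in electronic energy in the gas phase, raises the barrier, counted from the separated molecules, by 3.4 kcal/mol. Next, the calculation gives a 36.3 kcal/mol barrier in electronic energy above the separated molecules at ωB97M-V/def2-TZVP//B3LYP-D3(BJ)/def2-SVP in the gas phase. For this last comparison, going from B3LYP-D3(BJ)/def2-SVP to ωB97M-V/def2-TZVP//B3LYP-D3(BJ)/def2-SVP, in electronic energy in the gas phase, raises the barrier, counted from the separated molecules, by 1.9 kcal/mol.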